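Bonds to make and break, read off `CC[C:6]#[N+:2][O-:7].O=C/[CH:8]=[CH:5]/c1ccco1>>CC[C:6]1=[N:2][O:7][C@H:5](c2ccco2)[C@H:8]1C=O`: C6-C8 and O7-C5 form, C6-N2 drops from a triple to a double bond, and C8-C5 drops to a single bond. N2-O7 is drawn single on both sides.

One partner is `CC[C:6]#[N+:2][O-:7]`, a nitrile oxide: an ethyl group on C6, C6 triple-bonded to N2, N2 with the formal plus charge, and O7 singly bonded to N2 with the formal minus charge. The other partner is `O=C/[CH:8]=[CH:5]/c1ccco1`: a carbon-carbon double bond between C8 and C5, drawn trans, with a formyl group on C8 and, on C5, a furan ring joined through the ring carbon next to its oxygen. C8 and C5 each carry one hydrogen.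

Keep the pairing straight, it is easy to flip in these notes: the carbon end of the three-atom unit, C6, bonds to the formyl-bearing C8, and the oxygen end, O7, bonds to the furan-bearing C5. C6-C8 and O7-C5 form in the same step.

That gives `CC[C:6]1=[N:2][O:7][C@H:5](c2ccco2)[C@H:8]1C=O`. C6, N2, O7, C5 and C8 make up a five-membered ring as drawn, with C6 double-bonded to N2, the ethyl group on C6, the furan ring on C5 and the formyl group on C8. C5 and C8 are drawn as stereocentres. The product carries no formal charges. The furan ring and the formyl group stay out of the list of changing bonds: they ride along as substituents.

At the saddle point the reacting atoms form a ring of five atoms, and the formyl group is turned s-trans to the reacting C8-C5 double bond. How high is this saddle point?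

Energies are electronic, at B3LYP-D3(BJ)/def2-SVP; the barrier is counted from the complex of the two partners; each number in a solvent rests on single points at the gas-phase geometries and is set against the gas phase; 0.5 kcal/mol or less counts as about the same. For this step the calculation gives a barrier of 15.0 kcal/mol in the gas phase. In the conductor-like model acetonitrile lowers the barrier by 0.1 kcal/mol and toluene leaves it unchanged to the tenth of a kcal/mol: both count as about the same as in the gas phase. In SMD acetonitrile raises the barrier by 0.1 kcal/mol and toluene raises it by 0.7 kcal/mol: the first counts as about the same as in the gas phase. Between the conductor-like model and SMD the barrier differs most for toluene: by 0.7 kcal/mol, SMD's being the higher. Charges are IAO charges. The labelled atoms are C6, N2 and O7 of the nitrile oxide and the alkene carbons C8 and C5, and at them C6-C8 and O7-C5 form, C6-N2 drops to a double bond and C8-C5 drops to a single bond. At the transition state the labelled atoms bear 0.12 e less charge, signs aside, than at the reactant end of the path. Take 100 steps computed alike whose labelled atoms bear over 0.10 e less charge, signs aside, at the transition state: acetonitrile in the conductor-like model lowers the barrier in 30 of them, leaves it about the same in 35 and raises it in 35; this step is among the 35 with about the same barrier; in SMD acetonitrile leaves this step's barrier about the same.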